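Look at the groups on the reacting atoms of `CO[C+]([CH:4]=[CH2:7])/[CH:6]=[CH:3]/Cl>>COC1=[CH:6][C@@H:3](Cl)[CH2:7][CH+:4]1`. What does C3 carry? A chlorine and one hydrogen, and it is doubly bonded to C6. What does C7 carry? Two hydrogens: it is a bare methylene end, doubly bonded to C4. C4 and C6 each hold one hydrogen, and each is bonded to the same central carbon, which has no label of its own. That central carbon bears the methoxy group and, as drawn, the formal positive charge. So you have a chain of five carbons, with C7 at one end, C3 at the other and the methoxy carbon in the middle. The chlorine stands on one chain end, the methoxy group stands on the middle atom, and the other chain end has no substituent.

The step drawn here, read from left to right, is a 4 pi electrocyclic ring closure of a pentadienyl cation.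

Which bond is new? Compare the two sides atom by atom. C7 and C3, the two chain ends, are apart in the reactant and joined in the product: C7-C3 forms, so a ring closes. Count round the product and you find five ring carbons, one of them bearing the methoxy group. What happens to the two double bonds of the chain? C7-C4 drops to a single bond, and C6-C3 drops to a single bond. No bond breaks in this step.

Where do the double bond and the charge stand in the drawing of the product? You find a double bond from C6 to the methoxy carbon, and the formal positive charge on C4, which still holds its one hydrogen. C7 is now a methylene group of the ring, between C3 and C4. C3 is now bonded to four different partners: the chlorine, a hydrogen, C6 and C7, and the product is drawn with one definite configuration at that centre. The chlorine and the methoxy group stay on the atoms that bore them in the reactant.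

Energies are electronic, at B3LYP-D3(BJ)/def2-SVP in the gas phase, counted from the minimum at the reactant end of the path; how far a bond has come means the share made of its change in Wiberg bond order between the path's two ends. The step has a barrier of 22.1 kcal/mol and a reaction energy of +8.2 kcal/mol. The saddle point in numbers: C7-C3 2.00 Å (bond order 0.49). The forming bond has come 49% of its way at the saddle point; the 180 steps of its class computed alike show a median of 29%, eight of ten between 21% and 43%: this step lies over the upper end of that span. Of these steps the half with a reaction energy of -21.1 kcal/mol or under has its saddle points at a median of 25%, the other half at 38%: in this class the bonds have come less far at the saddle points of the more downhill steps; this step is of the less downhill half. Three classes computed alike, in the order of their median reaction energies, each with that median and with the median of how far the bonds have come at its saddle points: a Diels-Alder reaction with an alkyne as the dienophile, 78 steps: -54.9 kcal/mol, 29%; this step's class, 180 steps: -21.1 kcal/mol, 29%; an uncatalysed transfer of two hydrogens from an alcohol to an imine, 76 steps: +3.8 kcal/mol, 52%. Within 14 points of the median of this step's class: there lie eight of ten or more of its steps, and so much a next step of the class has to allow for; less far the more downhill that next step is.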